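`C=[C:7](/[CH:3]=[CH:2]\C)[CH:5](N)[NH2:6]`

Two amino groups share C5 in `C=[C:7](/[CH:3]=[CH:2]\C)[CH:5](N)[NH2:6]>>[H]/[N:6]=[CH:5]/N.C=[C:7]=[CH:3][CH2:2]C`. Next to C5 stands C7, which bears a methylene end and is bonded to C3; C3 is double-bonded to C2, and C2 carries a methyl group. Sorted by what happens to the bonds, this step stands with steps that start from one molecule, from two public data sets, recomputed alike, in which likewise a carbon-hydrogen bond forms, a carbon-carbon bond breaks, a hydrogen-nitrogen bond breaks, a carbon-carbon single bond becomes a double bond, a carbon-nitrogen single bond becomes a double bond and a carbon-carbon double bond becomes a single bond. In the steps of one class the same bonds change and the same ones share an atom; the members have at most 10 non-hydrogen atoms.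

What is the starting molecule? It is a conjugated diene carrying a diaminomethyl branch at C7. C5 also bears one hydrogen, C3 and C2 one each, and H6 is one of the two hydrogens on N6.

Which bonds are lost and which is made? N6-H6 breaks and C5-C7 breaks, which splits the one molecule into two. C2-H6 forms: H6 passes from N6 to C2. At the saddle point the reacting atoms H6, N6, C5, C7, C3 and C2 form a ring of six atoms.

Which bonds change their order? C5-N6 rises to a double bond, C7-C3 rises to a double bond, and C3-C2 drops to a single bond.

What comes apart? The fragment with C5 is formamidine, with one hydrogen left on N6. The other is an allene, with C7 at its centre and C2 now bearing two hydrogens and the methyl group.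

Both barriers are electronic energies in the gas phase, counted from the minimum at the reactant end of the path, on geometries from B3LYP-D3(BJ)/def2-SVP. At M06-2X/def2-TZVP this step's barrier is 53.6 kcal/mol, at ωB97M-V/def2-TZVP 55.0 kcal/mol: a move by +1.4 kcal/mol. Of its class 62 steps are computed alike: for them that move has a median of +1.4 kcal/mol, and eight of ten lie between -0.2 kcal/mol and +2.1 kcal/mol: this step lies inside that span. The class's median move, +1.4 kcal/mol, is smaller than the allowance, so it is the allowance that counts; for a next step of this class computed alike, add the class's median to its barrier at M06-2X/def2-TZVP and allow 1.6 kcal/mol either way for the barrier at ωB97M-V/def2-TZVP: the sum lay that near in eight of ten or more of the steps counted. With nothing added this step's barriers at M06-2X/def2-TZVP and at ωB97M-V/def2-TZVP lie 1.4 kcal/mol apart; the class's median added gives a sum of 55.0 kcal/mol, 0.0 kcal/mol away: within the allowance. The 62 steps counted include this step.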